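Which bonds have to be made and broken in this reaction? Read them off the labels: `C[C:11]1=[CH:10][CH2:7][CH2:8][CH:12]=[C:1]1F.CN1C(=O)[CH:5]=[CH:9]C1=O>>C[c:11]1[cH:10][cH:7][cH:8][cH:12][c:1]1F.CN1C(=O)[CH2:5][CH2:9]C1=O`. The step drawn here, read from left to right, is a transfer of two hydrogens from a dihydroarene to an alkene, drawn as one step.

Start with the answer to that question. You make two bonds, H7-C5 and H8-C9, and you break two, H7-C7 and C8-H8. H7 passes from C7 to C5, and H8 passes from C8 to C9.

What is the molecule that gives up its hydrogens? You are looking at a six-membered carbon ring, `C[C:11]1=[CH:10][CH2:7][CH2:8][CH:12]=[C:1]1F`, with two double bonds as drawn, C11-C10 and C12-C1, linked through the single bond between C11 and C1. C11 carries a methyl group and C1 carries a fluorine. Where are the reacting carbons in that ring? C7 and C8 are neighbours, each with two hydrogens, and C7 is bonded to C10 while C8 is bonded to C12.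

And the molecule that takes up the hydrogens? In `CN1C(=O)[CH:5]=[CH:9]C1=O` you have a five-membered ring whose nitrogen bears a methyl group and stands between two carbonyl groups. C5 and C9 share the ring's carbon-carbon double bond; each carries one hydrogen and each is bonded to a carbonyl carbon.

What do you find on the right? The six-membered ring has become a benzene ring, `C[c:11]1[cH:10][cH:7][cH:8][cH:12][c:1]1F`: C7-C8 gains double-bond character, and so do C7-C10 and C8-C12. The other product is `CN1C(=O)[CH2:5][CH2:9]C1=O`. There C5-C9 drops to a single bond, and C5 and C9 carry two hydrogens each.

The two levels differ in how the energy is computed, not in the structures: the geometries are those of B3LYP-D3(BJ)/def2-SVP; by reaction energy is meant the difference between the separate, relaxed molecules of the two sides; electronic energies in the gas phase are used throughout. This step's reaction energy is -41.9 kcal/mol at M06-2X/def2-TZVP and -41.2 kcal/mol at ωB97M-V/def2-TZVP; the shift is +0.7 kcal/mol. In this class, with 50 steps counted, the median shift is +0.6 kcal/mol, with eight of ten between +0.4 kcal/mol and +0.9 kcal/mol; this step, one of those counted, lies inside that span. For a further step of this class, the class's rule gives that step's reaction energy at ωB97M-V/def2-TZVP as the one at M06-2X/def2-TZVP plus 0.6 kcal/mol, usually to within 0.3 kcal/mol, that span's farthest reach from its median; it is the shift's spread that the margin measures: how near either level comes to the true value is another matter. On this step: -41.9 kcal/mol plus 0.6 kcal/mol gives -41.3 kcal/mol; the value computed at ωB97M-V/def2-TZVP is -41.2 kcal/mol, a gap of 0.1 kcal/mol, inside the margin; taken over unchanged, the value at M06-2X/def2-TZVP would lie 0.7 kcal/mol from the one at ωB97M-V/def2-TZVP.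

How often such an estimate holds was counted on some computed cases of the class; for further cases it may hold less often.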